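`C/[CH:7]=[CH:5]/[CH2:4][CH2:6]/[CH:1]=[CH:8]/C(N)=O>>C[C@@H:7]([CH:5]=[CH2:4])[C@@H:8](C(N)=O)[CH:1]=[CH2:6]`

`C/[CH:7]=[CH:5]/[CH2:4][CH2:6]/[CH:1]=[CH:8]/Cl>>C[C@@H:7]([CH:5]=[CH2:4])[C@@H:8](Cl)[CH:1]=[CH2:6]`

As drawn, from left to right, either reaction is a Cope rearrangement.

Both reactants share one open carbon chain: C7 and C5 are joined by a double bond, C5 is bonded to the methylene carbon C4, C4 to the methylene carbon C6, C6 to C1, and C1 and C8 are joined by a second double bond. C7 carries a methyl group, and both double bonds are drawn trans. In both reactions a new bond C7-C8 forms between the two ends of this chain, and the bond C4-C6 at its centre breaks. C7-C5 drops to a single bond, C1-C8 drops to a single bond, C5-C4 rises to a double bond and C6-C1 rises to a double bond. The one group that differs stands on C8: a carbamoyl group in the carbamoyl member, a chlorine atom in the chloro member. C8 is itself a reacting atom, an atom that gains a bond in the rearrangement. Each product is again a diene, with C7 and C8 as neighbouring stereocentres. C7 holds the methyl group and a vinyl group made of C5 and C4; C8 holds the varied group and a vinyl group made of C1 and C6.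

For either member a barrier is the height above the reactant at its lowest located minimum; every barrier below is computed at B3LYP-D3(BJ)/def2-SVP in the gas phase; both kinds of energy rest on the geometries computed at B3LYP-D3(BJ)/def2-SVP, and the harmonic frequencies are computed there too; no lower barrier is named where the two lie within 1.0 kcal/mol; the free energies are for 298.15 K, each molecule taken as an ideal gas at 1 atm. In electronic energy the barrier is 32.1 kcal/mol for the carbamoyl member and 33.4 kcal/mol for the chloro member; the gap is 1.3 kcal/mol, and the lower barrier is the carbamoyl member's. For the carbamoyl member the barrier in free energy is 33.5 kcal/mol, for the chloro member it is 34.6 kcal/mol; the carbamoyl member's is the lower by 1.1 kcal/mol. The change from electronic energy to free energy moves the carbamoyl member's barrier by +1.4 kcal/mol and the chloro member's by +1.2 kcal/mol: the gap (the chloro member's barrier less the carbamoyl member's) goes from +1.3 kcal/mol to +1.1 kcal/mol and so moves by 0.2 kcal/mol. With 254 pairs of 197 reactions of this class counted, a gap moves by 0.4 kcal/mol in the median where a barrier moves by 0.7 kcal/mol (sizes alone), and by 0.7 kcal/mol or less in eight pairs of ten; 154 of the pairs have a gap that is called in electronic energy: in free energy the order is kept in 143 of these, turned round in none and too close to call in 11; the count takes in this pair too. With a further pair of the class in view, the gap in electronic energy stands for the gap in free energy, give or take 0.7 kcal/mol in eight cases of ten; the barriers themselves move somewhat further: 0.7 kcal/mol in the median against 0.4 kcal/mol, less than twice as far; how true the harmonic treatment is lies outside these numbers. This pair's own move of the gap, 0.2 kcal/mol, lies within the 0.7 kcal/mol that covers eight cases of ten; the pair's order holds: the carbamoyl member has the lower barrier in electronic energy and in free energy.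

How often such an estimate holds was counted on some computed cases of the class; for further cases it may hold less often.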